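What sits on the reacting atoms as drawn? The reaction is `[H]/N=[CH:4]/[NH:6]CO.C=[CH2:5]>>OC[NH2:6].[H]/N=[CH:4]/[CH:5]=C`. On the left, `[H]/N=[CH:4]/[NH:6]CO` is an amidine: C4 carries one hydrogen, a double bond to an imine nitrogen that bears a hydrogen, and a single bond to N6, and N6 carries one hydrogen and a hydroxymethyl group. Its partner `C=[CH2:5]` is ethene, whose C5 carries H5, one further hydrogen and a double bond to a methylene end.

A carbon-carbon bond forms, a hydrogen-nitrogen bond forms, a carbon-hydrogen bond breaks and a carbon-nitrogen bond breaks: this step and the other members of its class, steps that start from two molecules, taken from a public data set and computed anew, share this pattern of bonds. For the class it counts which bonds change and which of them share an atom, nothing else in the molecules; no member has more than 10 non-hydrogen atoms.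

Which bonds change, and between which atoms? Within the amidine, N6-C4 breaks. Within ethene, H5-C5 breaks. Between the two molecules, C4-C5 forms and N6-H5 forms. At the saddle point the reacting atoms C4, C5, H5 and N6 stand in a ring of four atoms.

What is new in the products? In `[H]/N=[CH:4]/[CH:5]=C`, the new C4-C5 bond joins the imine carbon to the alkene carbon, and C5 now bears one hydrogen. In `[NH2:6]CO`, aminomethanol, N6 now bears the former H5 beside its own hydrogen and the hydroxymethyl group.

Counted from the separated molecules: electronic energies, gas phase, geometries from B3LYP-D3(BJ)/def2-SVP throughout.

At B3LYP-D3(BJ)/def2-SVP this step's barrier is 73.8 kcal/mol, at ωB97M-V/def2-TZVP 80.6 kcal/mol: a move by +6.8 kcal/mol. Of its class 130 steps are computed alike: for them that move has a median of +4.6 kcal/mol, and eight of ten lie between +3.1 kcal/mol and +6.4 kcal/mol: this step lies over the upper end of that span. With the median of the class added, the barrier at B3LYP-D3(BJ)/def2-SVP met the one at ωB97M-V/def2-TZVP within 1.8 kcal/mol in eight of ten or more of the counted steps; the same sum and allowance serve for a next step computed alike. This step's own barriers, 73.8 kcal/mol at B3LYP-D3(BJ)/def2-SVP and 80.6 kcal/mol at ωB97M-V/def2-TZVP, differ by 6.8 kcal/mol; with the median added the sum reads 78.4 kcal/mol and misses by 2.2 kcal/mol: outside the allowance. This step is one of the 130 steps counted.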